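Start with the groups, which you can read straight off the drawing: `CC[N+:7](=[CH2:3])[O-:6].C[C:9]#[C:1]C=O>>CC[N:7]1[CH2:3][C:1](C=O)=[C:9](C)[O:6]1`. The step drawn here, read from left to right, is a 1,3-dipolar cycloaddition of a nitrone to an alkyne. What do you see on the left? One molecule is the nitrone: N7 carries an ethyl group, is bonded to O6 and has a double bond to C3, a methylene end with two hydrogens. N7 bears a positive formal charge and O6 a negative one. Its partner is the alkyne, with a triple bond between C1 and C9. C1 carries an aldehyde group and C9 a methyl group. And on the right? You find one neutral molecule with a five-membered ring, made of N7, C3, C1, C9 and O6. Which way round do the two molecules join? C3-C1 forms, linking the methylene end to the carbon with the aldehyde group. O6-C9 forms, linking the oxygen to the carbon with the methyl group. What is gone from the left-hand side? C3-N7 drops to a single bond, C1-C9 drops from a triple to a double bond, and the formal charges on N7 and O6 are gone. Does any atom leave? None does: the product holds every atom of both molecules. A reaction energy is the difference between the separate, relaxed molecules of the two sides; electronic energies in the gas phase are used throughout; both levels are run on one set of geometries, from B3LYP-D3(BJ)/def2-SVP. This step's reaction energy is -52.7 kcal/mol at B3LYP/def2-SVP and -59.0 kcal/mol at B3LYP-D3(BJ)/def2-SVP, a shift of -6.3 kcal/mol. For this class (416 counted steps), shifts run from -8.7 kcal/mol to -5.4 kcal/mol in eight cases of ten, with a median of -6.9 kcal/mol; this step is among those counted and lies inside that span. Given a further step of the class, take 6.9 kcal/mol off the value at B3LYP/def2-SVP, and the result estimates that step's reaction energy at B3LYP-D3(BJ)/def2-SVP, usually to within 1.8 kcal/mol, as far as that span reaches from the median; the margin is on the shift between the two levels alone, not on how accurate either level is. Worked on this step, -52.7 kcal/mol less 6.9 kcal/mol makes -59.6 kcal/mol; at B3LYP-D3(BJ)/def2-SVP the calculation gives -59.0 kcal/mol; the difference, 0.6 kcal/mol, is inside the margin.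

How often such an estimate holds was counted on some computed cases of the class; for further cases it may hold less often.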